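A: Start with the lactone `O=[C:2]1[CH2:4][C@:6](c2ccc(Br)cc2)(C(F)(F)F)[O:7]1`. Its ring has four atoms: the carbonyl carbon C2, the methylene carbon C4, the quaternary carbon C6 and the ring oxygen O7.

B: What sits on those atoms?

A: C6 bears a trifluoromethyl group and a bromophenyl group, carries no hydrogen, and is the one stereocentre of the molecule. C4 bears two hydrogens and stands between C2 and C6. C2 carries the carbonyl oxygen outside the ring, and O7 links C2 back to C6.

B: Where does the step lead?

A: The reaction as drawn is `O=[C:2]1[CH2:4][C@:6](c2ccc(Br)cc2)(C(F)(F)F)[O:7]1>>O=[C:2]=[O:7].FC(F)(F)[C:6](c1ccc(Br)cc1)=[CH2:4]`. The ring splits into carbon dioxide, `O=C=O`, and the alkene `C=C(c1ccc(Br)cc1)C(F)(F)F`.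

B: Which bonds have to go?

A: Two bonds break, C4-C2 and C6-O7. They stand opposite each other in the ring, so it parts into a C2-O7 fragment and a C4-C6 fragment.

B: And the two ring bonds that remain?

A: C4-C6 rises to a double bond, which gives the alkene, with the trifluoromethyl and bromophenyl groups on C6 and the methylene end at C4. O7-C2 rises to a double bond, which gives carbon dioxide, with the carbonyl oxygen already on C2.

B: Does a bond form between atoms that were apart?

A: No, each bond of both products already stands in the lactone. C4 keeps its two hydrogens, and all three structures are neutral, with no formal charge on any atom.

B: How high is the barrier to this split?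

A: No structure was relaxed in a solvent: each number there rests on single points at the gas-phase geometries and is set against the gas phase; energies are electronic, at B3LYP-D3(BJ)/def2-SVP, the barrier counted from the minimum at the reactant end of the path; 0.5 kcal/mol or less counts as about the same. For this step the calculation finds a barrier of 38.0 kcal/mol in the gas phase.

B: The carbonyl oxygen outside the ring stays on C2 through the step.

A: In the conductor-like model acetonitrile lowers the barrier by 2.5 kcal/mol and toluene lowers it by 1.3 kcal/mol. In SMD acetonitrile lowers the barrier by 1.8 kcal/mol and toluene lowers it by 0.9 kcal/mol. For acetonitrile SMD leaves the barrier 0.7 kcal/mol above the conductor-like model's, the larger of the two gaps between the models.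

B: Charges are IAO charges.

A: The labelled atoms are C2, C4, C6 and O7, the ring atoms of the lactone as drawn: C4-C2 and C6-O7 break, and C4-C6 and O7-C2 rise to double bonds.

B: Signs aside, the labelled atoms bear 0.22 e more charge at the transition state than at the reactant end of the path.

A: Take 100 steps computed alike whose labelled atoms bear over 0.10 e more charge, signs aside, at the transition state: acetonitrile in the conductor-like model lowers the barrier in 62 of them, leaves it about the same in 21 and raises it in 17; this step is among the 62 with the lower barrier; in SMD acetonitrile lowers this step's barrier. This step's gas-phase barrier is better taken from ωB97M-V/def2-TZVP, which on the same geometries gives 45.5 kcal/mol.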